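`CS(=O)(=O)[C:9]([CH:8]=[CH2:3])=[CH2:5].O=C[C:7](Cl)=[CH2:1]`

The ring in which the bonds change holds six atoms at the transition state: C3, C8, C9 and C5 from one molecule, C7 and C1 from the other, in an exo shape, with the formyl group's carbonyl s-cis to the C7-C1 double bond. The four-carbon partner is the diene `C=CC(=C)S(C)(=O)=O`, labelled `CS(=O)(=O)[C:9]([CH:8]=[CH2:3])=[CH2:5]`. C3 and C5 are its two methylene ends, C8 carries one hydrogen, and C9 carries a methylsulfonyl group, whose sulfur is bonded to two oxygens and a methyl group. Its double bonds are C3-C8 and C9-C5, and the single bond C8-C9 joins them. The two-carbon partner is the alkene `C=C(Cl)C=O`, labelled `O=C[C:7](Cl)=[CH2:1]`. C1 is a methylene end, and C7 carries a chlorine atom and a formyl group. The whole change is written `CS(=O)(=O)[C:9]([CH:8]=[CH2:3])=[CH2:5].O=C[C:7](Cl)=[CH2:1]>>CS(=O)(=O)[C:9]1=[CH:8][CH2:3][C@@:7](Cl)(C=O)[CH2:1][CH2:5]1`.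

C3-C7 forms between one end of the diene and the alkene carbon that bears the chlorine and the formyl group. C5-C1 forms between the other end of the diene and the methylene end of the alkene. C8-C9 rises to a double bond. C3-C8, C9-C5 and C7-C1 each drop to a single bond. Every atom of both molecules stays in the one product, and nothing leaves.

The product `CS(=O)(=O)C1=CC[C@@](Cl)(C=O)CC1`, labelled `CS(=O)(=O)[C:9]1=[CH:8][CH2:3][C@@:7](Cl)(C=O)[CH2:1][CH2:5]1`, is a cyclohexene with a six-membered ring of carbon atoms. Around the ring the order is C9, C8, C3, C7, C1, C5. The methylsulfonyl group stays on C9, which shares the ring double bond with C8. The chlorine atom and the formyl group both stay on C7, now a stereocentre drawn with one configuration and bonded to C3 and C1 in the ring. C3, C1 and C5 are ring methylene groups. C9 and C7 stand across the ring from each other, with C8 and C3 on one side and C5 and C1 on the other.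

A card of this reaction's class is counted over 38 reactions that we have computed ourselves, each with a path that joins its two ends; each is, as drawn, a Diels-Alder reaction; all of them are computed here along the path that puts the dienophile's carbonyl, cyano or nitro group exo (away from the diene's inner carbons) and places the carbon that bears it 1,4 to the diene's substituted carbon on the new ring, and pair a 2-substituted open-chain diene with a 1,1-disubstituted alkene. The level is ωB97M-V/def2-TZVP//B3LYP-D3(BJ)/def2-SVP in the gas phase, the energies are electronic, and a barrier counts from the separated molecules. Eight of ten barriers of the card lie between 14.9 kcal/mol and 18.5 kcal/mol; the median is 16.8 kcal/mol. How far such an estimate carries, the members show: left out in turn and given the median of the others, they are missed by 1.4 kcal/mol on the mean; for 82% of them the estimate lies within two kcal/mol. This reaction's own estimate, made without it, is 17.0 kcal/mol. Calculated, the barrier is 14.2 kcal/mol. That lies under the lower end of the span of the card's middle eight tenths. The estimate missed by 2.8 kcal/mol, too high; that is larger than the card's mean error of 1.4 kcal/mol. At the saddle point, for C3-C7 the card's middle eight tenths run from 2.51 Å to 2.79 Å, the card's estimate is 2.61 Å, the calculated length 2.79 Å; for C5-C1 the card's middle eight tenths run from 1.99 Å to 2.09 Å, the card's estimate is 2.04 Å, the calculated length 1.98 Å. The saddle point is early, judged by how far the bond changes have come.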